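`CC(C)(C)[C:7](=O)[O:5]/[CH:9]=[CH:8]\[C:4](C)=[O:2]>>CC(C)(C)[C:7](=O)[O:2]/[C:4](C)=[CH:8]\[CH:9]=[O:5]`

`CC(=O)c1ccc([C:7](=O)[O:5]/[CH:9]=[CH:8]\[C:4](C)=[O:2])cc1>>CC(=O)c1ccc([C:7](=O)[O:2]/[C:4](C)=[CH:8]\[CH:9]=[O:5])cc1`

As drawn, from left to right, either reaction is a 1,5-shift of an acyl group between the two oxygens of an enol ester of a 1,3-dicarbonyl compound.

Same in both: the backbone O2, C4, C8, C9, O5, and the methyl group on C4. In the tert-butyl member and the 4-acetylphenyl member alike, the reactant has a ketone at C4, with O2 as its oxygen, and a double bond between C8 and C9, each of these two carbons carrying one hydrogen. C9 holds O5, and O5 carries the acyl carbon C7, whose own carbonyl oxygen has no label. So each reactant is an enol ester through O5, with the ketone end and O5 cis across the double bond as drawn.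

The bond changes are also shared: O2-C7 forms and O5-C7 breaks, and the acyl group ends up on the other oxygen. Along the backbone, O2-C4 drops to a single bond, C4-C8 rises to a double bond, C8-C9 drops to a single bond, and C9-O5 rises to a double bond.

The one difference is the group on C7. In the tert-butyl member, C7 is bonded to a carbon carrying three methyl groups; in the 4-acetylphenyl member, C7 is bonded to a benzene ring with an acetyl group on the opposite ring carbon. The varied group therefore stands directly on C7, an atom of both O2-C7 and O5-C7. The acetyl group on the ring takes part in no bond change.

Each product is an enol ester through O2 at C4, with C9 an aldehyde carbon and O5 its oxygen.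

At 1.0 kcal/mol or less a gap counts as too close to call; the zero of both barriers is the reactant at its lowest located minimum; the barriers are given at B3LYP-D3(BJ)/def2-SVP, in the gas phase, all of them; each structure is optimised at B3LYP-D3(BJ)/def2-SVP, and the harmonic frequencies are computed on it at the same level; 298.15 K and 1 atm, ideal gas, are the conditions of the free energies.

For the tert-butyl member the barrier in electronic energy is 13.9 kcal/mol, for the 4-acetylphenyl member it is 18.9 kcal/mol, a gap of 5.0 kcal/mol with the tert-butyl member as the lower.

The tert-butyl member comes to a barrier of 15.9 kcal/mol in free energy, the 4-acetylphenyl member to one of 18.9 kcal/mol; between the two lies a gap of 3.0 kcal/mol, the tert-butyl member being the lower.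

Going from electronic energy to free energy, the barrier of the tert-butyl member moves by +2.0 kcal/mol, that of the 4-acetylphenyl member by 0.0 kcal/mol; the 4-acetylphenyl member's barrier less the tert-butyl member's makes a gap of +5.0 kcal/mol before the change and of +3.0 kcal/mol after, a move of 2.0 kcal/mol.

Among 311 counted pairs that 235 reactions of the class form, by size, the median move is 0.6 kcal/mol for a barrier and 0.4 kcal/mol for a gap, and eight gaps of ten move by 0.7 kcal/mol or less; 175 of the pairs have a gap that is called in electronic energy: in free energy the order is kept in 148 of these, turned round in none and too close to call in 27; this pair is among those counted.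

When a further pair of the class is taken up, the gap in free energy is usually found within 0.7 kcal/mol of the gap in electronic energy; the barriers themselves move somewhat further: 0.6 kcal/mol in the median against 0.4 kcal/mol, less than twice as far; these numbers leave aside how near the harmonic treatment comes to the truth.

For this pair the gap's move is 2.0 kcal/mol: beyond the 0.7 kcal/mol that covers eight cases of ten; the tert-butyl member has the lower barrier in electronic energy and in free energy alike: the order holds.

How often such an estimate holds was counted on some computed cases of the class; for further cases it may hold less often.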